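What the forecaster could see was the pair of drawn structures, the list of bonds that change, and the method to be used; what it could not see was any energy, any length or any bond order. The reactant is `[H]/[N:7]=[CH:9]/CN[CH:1]([OH:8])[CH:6]=C` and the product is `C=[CH:6][CH:9](CN[CH:1]=[O:8])[NH2:7]`. Read as drawn, the hydroxyl hydrogen H8 leaves O8 and ends on the imine nitrogen N7, while the vinyl carbon C6 leaves C1 and ends on the imine carbon C9. In bond terms, O8-H8 breaks, N7-H8 forms, C1-C6 breaks and C9-C6 forms. The drawn structures also show that C1-O8 rises to a double bond and that C9-N7 drops to a single bond. The reacting atoms O8, C1, C6, C9, N7 and H8 form a ring of six atoms at the transition state, and the chain through the methylene group and the amine nitrogen ties C9 to C1 throughout.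

From this the forecaster reasoned toward four commitments. It thought that an amide carbonyl replacing an imine double bond should make the step exothermic. The forecaster argued that the cost would lie in breaking a carbon-carbon single bond and an oxygen-hydrogen bond in one motion. It reasoned that a migrating carbon would be costlier to move than a hydrogen, since the carbon should pass through a partly bonded position between its two partners. The forecaster judged that exothermicity and heavy-atom reorganisation would offset each other, so that the transition state should be central. The new carbon-carbon bond was expected to be still long there, as in a pericyclic array. The hydrogen transfer was expected to run slightly ahead of the carbon migration, with H8 expected to sit almost shared between O8 and N7.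

The geometry of the saddle point comes first. It is characterised by a single imaginary frequency of 720i cm-1, and within that mode O8-H8 makes up 57% of the stretching of the four forming and breaking bonds in the imaginary mode. For the new carbon-carbon contact, the optimised structure has C9-C6 measuring 2.07 Å at the transition state. The forecast of 2.20 Å for C9-C6 was 0.13 Å too long, which counts as a hit. The hydrogen is the next item: the same structure has N7-H8 measuring 1.11 Å and O8-H8 measuring 1.46 Å. On the nitrogen side of that transfer, the forecast of 1.32 Å for N7-H8 was 0.21 Å too long. The departing carbon-carbon bond completes the set, with C1-C6 measuring 1.78 Å.

How far each bond has come is a separate question, and a convention is needed for it: the bond orders are of Wiberg's kind, in the IAO basis and the charges are IAO charges. For the two bonds to hydrogen, O8-H8 stands at 73% of its change in bond order at the transition state, and N7-H8 stands at 71% of its change in bond order. For the two bonds to C6, C9-C6 stands at 41% of its change in bond order, and C1-C6 stands at 34% of its change in bond order. Over the set, the four forming and breaking bonds have made 55% of their change in bond order on average. Regarding the location of the saddle point along the path, the blind forecast that the transition state would be central holds: the transition state is central.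

The energies remain. As a convention, barriers are counted from the minimum at the reactant end of the path; unless something else is named they are given in electronic energy, in the gas phase, at B3LYP-D3(BJ)/def2-SVP. The overall change is a reaction energy in electronic energy between the minima at the two ends of the path at B3LYP-D3(BJ)/def2-SVP in the gas phase that comes to -27.7 kcal/mol. Single points on the same geometries yield a 49.5 kcal/mol barrier in electronic energy above the minimum at the reactant end of the path at M06-2X/def2-TZVP//B3LYP-D3(BJ)/def2-SVP in the gas phase. A second functional returns a 49.2 kcal/mol barrier in electronic energy above the minimum at the reactant end of the path at ωB97M-V/def2-TZVP//B3LYP-D3(BJ)/def2-SVP in the gas phase. At the level of the geometry itself, the step has a 43.5 kcal/mol barrier in electronic energy above the minimum at the reactant end of the path at B3LYP-D3(BJ)/def2-SVP in the gas phase. The blind forecast of 34.0 kcal/mol for the barrier in electronic energy above the minimum at the reactant end of the path at B3LYP-D3(BJ)/def2-SVP in the gas phase was 9.5 kcal/mol too low.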